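You have a silyl group on a methylene carbon, an alkene right next to that carbon, and a benzyl group on the other end of the alkene: `c1ccc(C/[CH:2]=[CH:4]\[CH2:7][SiH3:1])cc1>>c1ccc(C[C@H:2]([SiH3:1])[CH:4]=[CH2:7])cc1`. As drawn, from left to right, this step is a 1,3-silyl shift of an allylsilane.

Which atoms do you need to watch? Four of them: Si1, C7, C4 and C2. On the left, Si1 carries three hydrogens, and its fourth bond goes to C7, a methylene carbon. C7 is bonded to C4, and C4 is joined to C2 by the double bond. That double bond is drawn cis, with C7 and the benzyl carbon on the same side. C4 and C2 each carry one hydrogen. The remaining bond of C2 goes to the benzyl group, whose methylene carbon links C2 to the phenyl ring.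

What has to change? The Si1-C7 bond breaks and the Si1-C2 bond forms, so the silyl group ends up at the other end of the three-carbon chain. Between these carbons, C4-C2 drops to a single bond and C7-C4 rises to a double bond. Does anything else change? No: the silyl group keeps its three hydrogens, and the benzyl group stays on C2. No ring forms or opens in this step.

And what is new in the product? C7 is now a terminal methylene end, double-bonded to C4, which makes a vinyl group. C2 now bears the silyl group, the vinyl group, the benzyl group and one hydrogen. Those are four different groups, so C2 is a stereocentre, drawn in one configuration.

Barriers from the reactant at its lowest located minimum, in electronic energy, in the gas phase, on geometries optimised at B3LYP-D3(BJ)/def2-SVP. At B3LYP/def2-SVP this step's barrier is 52.8 kcal/mol, at B3LYP-D3(BJ)/def2-SVP 51.8 kcal/mol: a move by -1.0 kcal/mol. The 138 steps of its class computed alike show -1.6 kcal/mol in the median for that change, eight of ten between -2.6 kcal/mol and -0.4 kcal/mol: this step lies inside that span. What to allow for on a next step of this class computed alike: 1.2 kcal/mol around the barrier at B3LYP/def2-SVP with the class's median added, as in eight of ten or more of these steps. For this step the sum is 51.2 kcal/mol and the barrier at B3LYP-D3(BJ)/def2-SVP 51.8 kcal/mol: 0.6 kcal/mol apart, within the allowance; with nothing added the two barriers lie 1.0 kcal/mol apart; this step is itself among the 138 steps counted.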